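`C[C@H]1[C@H](C=O)[C@@H:5]2[CH:8]=[N:3][C@@:4]1(C)[N:6]=[N:2]2>>C[C@H]1[C@H](C=O)[CH:5]=[CH:8][N:3]=[C:4]1C.[N:2]#[N:6]`

`CO[C@@H]1[C@@H](C)[C@:4]2(C)[N:3]=[CH:8][C@H:5]1[N:2]=[N:6]2>>CO[C@@H]1[C@@H](C)[C:4](C)=[N:3][CH:8]=[CH:5]1.[N:2]#[N:6]`

One class holds both reactions shown: taken from left to right as drawn, either one is a retro-Diels-Alder loss of dinitrogen from the bridged adduct of an azine and an alkene or allene.

The formyl member and the methoxy member share one skeleton on the left-hand side: a bicyclic molecule with bridgehead carbons C4 and C5, joined by three bridges of two atoms each. One bridge is N6 and N2, doubly bonded to each other. The second is N3 and C8, also doubly bonded, with N3 on C4 and C8 on C5. The third is a pair of saturated ring carbons: one is bonded to C4 and carries a methyl group, and the other is bonded to C5 and carries the group that differs. C4 carries a methyl group of its own. The right-hand side of each reaction holds two molecules: dinitrogen and a six-membered ring containing N3. Two bonds break, C4-N6 and N2-C5. N6-N2 is a triple bond in dinitrogen. In the ring, C4-N3 rises to a double bond, C5-C8 rises to a double bond, and C8-N3 drops to a single bond. The one changed group is a formyl group in the formyl member and a methoxy group in the methoxy member. On both sides of both reactions it stands on the saturated ring carbon next to C5, and the methyl-bearing ring carbon lies between that carbon and C4.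

What is compared throughout is the electronic reaction energy in the gas phase; for both members the reaction energy is taken between the separate, relaxed molecules of the two sides, right-hand side less left-hand side; at neither level is a structure relaxed again: reactants and products stand as optimised at B3LYP-D3(BJ)/def2-SVP; lower means further towards the negative; at 1.0 kcal/mol or less apart, two reaction energies are too close to call.

For the reaction energy at B3LYP-D3(BJ)/def2-SVP the calculation returns -33.2 kcal/mol for the formyl member and -31.6 kcal/mol for the methoxy member; the two differ by 1.6 kcal/mol, with the formyl member the lower.

At B3LYP-D3(BJ)/def2-TZVP the formyl member shows a reaction energy of -39.1 kcal/mol, the methoxy member one of -38.0 kcal/mol, so that the formyl member lies 1.1 kcal/mol lower.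

On paper, the methoxy member's reaction forwards and the formyl member's backwards add up to an exchange, whose energy is the methoxy member's reaction energy less the formyl member's.

The formyl member's reaction energy shifts by -5.9 kcal/mol between B3LYP-D3(BJ)/def2-SVP and B3LYP-D3(BJ)/def2-TZVP; the methoxy member's shifts by -6.4 kcal/mol; the difference reads +1.6 kcal/mol at B3LYP-D3(BJ)/def2-SVP and +1.1 kcal/mol at B3LYP-D3(BJ)/def2-TZVP and so changes by 0.5 kcal/mol.

For this class the count runs over 416 pairs, which draw on 385 reactions: one reaction energy shifts by 5.7 kcal/mol and a pair's difference by 0.2 kcal/mol (median sizes); in eight pairs out of ten the difference changes by 0.5 kcal/mol at most; a lower member can be named at B3LYP-D3(BJ)/def2-SVP in 191 pairs: at B3LYP-D3(BJ)/def2-TZVP the same member is lower in 182, the other in none, and the call is too close in 9; the pairs counted for the class include this pair.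

Given a further pair from this class, no correction is applied: the difference at B3LYP-D3(BJ)/def2-SVP is taken over at B3LYP-D3(BJ)/def2-TZVP, and eight times out of ten that misses by 0.5 kcal/mol or less; the ranking is kept in 182 of 191 ranked pairs; a difference changes by 0.2 kcal/mol in the median, a reaction energy on its own shifts by 5.7 kcal/mol: at least twice as much; what is measured is the change of level, not the error of either level.

Held against that rule, this pair's difference changes by 0.5 kcal/mol, within the rule's 0.5 kcal/mol; and the formyl member keeps the lower reaction energy from B3LYP-D3(BJ)/def2-SVP to B3LYP-D3(BJ)/def2-TZVP.

How often such an estimate holds was counted on some computed cases of the class; for further cases it may hold less often.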